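A: Look at the groups around the reacting atoms in `CCC[C:7]1=[CH:2][CH:6]=[CH:1][C@@H:3]1[B:5](C)C>>CCC[C@@:7]1([B:5](C)C)[CH:2]=[CH:6][CH:1]=[CH:3]1`. The ring has five carbon atoms. The dimethylboryl group stands on C3, which also carries one hydrogen. Next to it lies C7, which bears the propyl group and is double-bonded to C2.

B: And what must change in the drawing?

A: B5-C7 forms and B5-C3 breaks. C3-C1 rises to a double bond, C2-C6 rises to a double bond, C7-C2 drops to a single bond and C6-C1 drops to a single bond. The step drawn here, read from left to right, is a [1,5]-sigmatropic shift of a boryl group around a cyclopentadiene ring.

B: What would one expect for the barrier from the structures alone?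

A: The forecaster pictured a bridged structure with boron between C3 and C7. It reasoned that the empty p orbital of boron should take up density from the ring pi system. It reasoned that the ring should hold both carbons close together. It judged that both features should ease the shift.

B: And the product?

A: The forecaster reasoned that the propyl group should stabilize the double bond at C7 in the reactant. It expected the product to lose that help and to gain a quaternary carbon at C7. The forecaster concluded that the product should be less stable than the reactant.

B: How high does the climb come out?

A: What follows is electronic energy at ωB97M-V/def2-TZVP on geometries from B3LYP-D3(BJ)/def2-SVP in the gas phase wherever nothing else is named, with each barrier counted from the reactant at its lowest located minimum. The calculation finds a 6.6 kcal/mol barrier in electronic energy above the reactant at its lowest located minimum at ωB97M-V/def2-TZVP//B3LYP-D3(BJ)/def2-SVP in the gas phase. The blind forecast of 13.0 kcal/mol for the barrier in electronic energy above the reactant at its lowest located minimum at ωB97M-V/def2-TZVP//B3LYP-D3(BJ)/def2-SVP in the gas phase was 6.4 kcal/mol too high.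

B: Same structures, other levels?

A: Keeping the structures of the saddle point and of the minima on both sides as B3LYP-D3(BJ)/def2-SVP gave them, the barrier in electronic energy above the reactant at its lowest located minimum in the gas phase is 7.4 kcal/mol at B3LYP-D3(BJ)/def2-SVP, 7.5 kcal/mol at B3LYP-D3(BJ)/6-31G(d), 5.8 kcal/mol at M06-2X/6-311+G(d,p), 6.6 kcal/mol at ωB97X-D/def2-SVP and 6.6 kcal/mol at ωB97M-V/def2-TZVP.

B: What does each change do against the level of the geometry?

A: In electronic energy in the gas phase, the change from B3LYP-D3(BJ)/def2-SVP to B3LYP-D3(BJ)/6-31G(d)//B3LYP-D3(BJ)/def2-SVP moves the barrier, counted from the reactant at its lowest located minimum, by 0.1 kcal/mol, which counts as about the same.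

B: And the next one?

A: In electronic energy in the gas phase, the change from B3LYP-D3(BJ)/def2-SVP to M06-2X/6-311+G(d,p)//B3LYP-D3(BJ)/def2-SVP lowers the barrier, counted from the reactant at its lowest located minimum, by 1.6 kcal/mol.

B: The remaining one?

A: In electronic energy in the gas phase, the change from B3LYP-D3(BJ)/def2-SVP to ωB97X-D/def2-SVP//B3LYP-D3(BJ)/def2-SVP moves the barrier, counted from the reactant at its lowest located minimum, by 0.8 kcal/mol, which counts as about the same.

B: Now a continuum around the molecule. What happens to the barrier?

A: Going from the gas phase to a conductor-like polarizable continuum model of acetonitrile at B3LYP-D3(BJ)/def2-SVP, in electronic energy, moves the barrier, counted from the reactant at its lowest located minimum, by 0.2 kcal/mol, which counts as about the same.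

B: And the other model of that solvent?

A: Going from the gas phase to the SMD (solvation model based on density) continuum model of acetonitrile at B3LYP-D3(BJ)/def2-SVP, in electronic energy, moves the barrier, counted from the reactant at its lowest located minimum, by 0.3 kcal/mol, which counts as about the same.

B: The second solvent?

A: Going from the gas phase to a conductor-like polarizable continuum model of toluene at B3LYP-D3(BJ)/def2-SVP, in electronic energy, moves the barrier, counted from the reactant at its lowest located minimum, by 0.1 kcal/mol, which counts as about the same.

B: With its other model?

A: Going from the gas phase to the SMD (solvation model based on density) continuum model of toluene at B3LYP-D3(BJ)/def2-SVP, in electronic energy, moves the barrier, counted from the reactant at its lowest located minimum, by 0.1 kcal/mol, which counts as about the same.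

B: Where does the step lead?

A: The step comes to a 2.9 kcal/mol reaction energy in electronic energy between the minima at the two ends of the path at ωB97M-V/def2-TZVP//B3LYP-D3(BJ)/def2-SVP in the gas phase. The geometry's own level has a 3.4 kcal/mol reaction energy in electronic energy between the minima at the two ends of the path at B3LYP-D3(BJ)/def2-SVP in the gas phase. The relaxed molecules show a 3.6 kcal/mol reaction energy in electronic energy between the separate, relaxed molecules of the two sides at ωB97M-V/def2-TZVP//B3LYP-D3(BJ)/def2-SVP in the gas phase. The blind forecast of 2.5 kcal/mol for the reaction energy in electronic energy between the separate, relaxed molecules of the two sides at ωB97M-V/def2-TZVP//B3LYP-D3(BJ)/def2-SVP in the gas phase was 1.1 kcal/mol too low, which counts as a hit.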